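Look first at the groups on and next to the reacting atoms, in the reaction as drawn: `CC(=O)OC[Si:2](C)(C)[N:4](C)[C:5](C)=[O:3]>>CC(=O)OC[Si:2](C)(C)[O:3]/[C:5](C)=[N:4]/C`. The step drawn here, read from left to right, is a 1,3-shift of a silyl group from nitrogen to oxygen.

What is the molecule on the left? It is a silylated amide. Its nitrogen, N4, carries a methyl group, the silicon Si2 and the carbonyl carbon C5, and C5 carries a methyl group and the double-bonded oxygen O3. And the silicon? Beside N4, Si2 bears two methyl groups and an acetoxymethyl group, whose methylene carbon is tied through an oxygen to the carbonyl carbon of an ester group. Is there a hydrogen on any reacting atom? None: Si2, N4, C5 and O3 have only carbon, nitrogen, oxygen and silicon as neighbours. What stands on the right? It is a silyl imidate. Here O3 links Si2 to C5, C5 bears a methyl group and a double bond to N4, and N4 bears a methyl group as its one further neighbour. Which bonds change, then? Si2-O3 forms and Si2-N4 breaks. C5-O3 drops to a single bond, and N4-C5 rises to a double bond.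

The energies are electronic, in the gas phase; a reaction energy is the difference between the reactant and the product, each at its lowest located minimum; one set of geometries, optimised at B3LYP-D3(BJ)/def2-SVP, serves both levels. The reaction energy of this step is 4.7 kcal/mol at B3LYP-D3(BJ)/def2-SVP, 2.8 kcal/mol at ωB97M-V/def2-TZVP; that is a shift of -1.9 kcal/mol. Among the 198 steps counted for this class, the median shift is -1.7 kcal/mol and eight of ten fall between -2.9 kcal/mol and -1.3 kcal/mol; this step, one of those counted, lies inside that span. With a further step of this class in hand, the reaction energy at ωB97M-V/def2-TZVP is estimated as the one at B3LYP-D3(BJ)/def2-SVP less 1.7 kcal/mol, with a margin of 1.2 kcal/mol, that span's farthest reach from its median; such a margin covers the move from one level to the other and says nothing of the error left at the second. Worked on this step, 4.7 kcal/mol less 1.7 kcal/mol makes 3.0 kcal/mol, against 2.8 kcal/mol at ωB97M-V/def2-TZVP, 0.2 kcal/mol away, inside the margin.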